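Seeing `CO[c:6]1o[cH:8][cH:7][cH:5]1.C/[N:1]=[CH:2]/C1CC1>>CO[C@@:6]12O[C@@H:8]([CH:7]=[CH:5]1)[N:1](C)[C@H:2]2C1CC1`, the forecaster thought of the furan ring as the four-carbon part and of the carbon-nitrogen double bond as the two-atom part.

The step drawn here, read from left to right, is a hetero-Diels-Alder reaction of a diene with a heterodienophile.

Partner A is `CO[c:6]1[cH:5][cH:7][cH:8]o1`, which bears C5, C6, C7 and C8, and partner B is `C/[N:1]=[CH:2]/C1CC1`, which bears N1 and C2.

Reading the drawing first: C6 carries the methoxy group and the ring oxygen, C2 carries the cyclopropyl group, and N1 carries a methyl group. C6-C2 and C8-N1 are the two bonds that form. In the drawn product C5-C7 rises to a double bond, C6-C5 and C7-C8 drop to single bonds, and C2-N1 drops to a single bond. The ring oxygen ends up bridging C6 and C8.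

Now the forecaster's reasoning, kept short for later. The forecaster reasoned that the furan ring would resist, since it would have to give up its ring stabilisation. It argued that a neutral imine with an alkyl group on nitrogen would be a poor dienophile, with no electron-withdrawing group to lower its acceptor orbital. It assumed that bringing two molecules together would add an entropic cost to the free energy. All of these should push the barrier up.

On the forming bonds, the forecaster expected a difference between the two ends. It reasoned that C6-C2 would be the longer forming bond, because the methoxy group and the cyclopropyl group would get in each other's way there. It reasoned that the methoxy lone pair would push density toward C8. It expected C8-N1 to be the shorter forming bond, between a nucleophilic ring carbon and a small nitrogen.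

For the look of the transition state, the forecaster reasoned that both forming bonds would still be long. It expected the product to be only modestly exergonic. It concluded that the transition state would be central.

Time for the calculation. Here the level is ωB97M-V/def2-TZVP//B3LYP-D3(BJ)/def2-SVP in the gas phase, energies are told in free energy (low modes after Grimme, 1 atm) and a barrier is measured from the separated molecules, save where something else is named.

How high is the step? The calculation gives a barrier that comes to 46.6 kcal/mol in free energy (low modes after Grimme, 1 atm) above the separated molecules at ωB97M-V/def2-TZVP//B3LYP-D3(BJ)/def2-SVP in the gas phase.

The blind forecast of 29.0 kcal/mol for the barrier in free energy (low modes after Grimme, 1 atm) above the separated molecules at ωB97M-V/def2-TZVP//B3LYP-D3(BJ)/def2-SVP in the gas phase turned out 17.6 kcal/mol too low.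

Across the whole step, the two sides differ by a 12.2 kcal/mol reaction energy in free energy (low modes after Grimme, 1 atm) between the separate, relaxed molecules of the two sides at ωB97M-V/def2-TZVP//B3LYP-D3(BJ)/def2-SVP in the gas phase.

On to the geometry. The path has a single stage. On the methoxy side the optimised path has C6-C2 measuring 1.58 Å at the product end of the path and C6-C2 measuring 2.05 Å at the transition state.

The forecast of 2.40 Å for C6-C2 turned out 0.35 Å too long.

On the nitrogen side the path has C8-N1 measuring 1.48 Å at the product end of the path and C8-N1 measuring 2.02 Å at the transition state.

The forecast of 2.10 Å for C8-N1 turned out 0.08 Å too long, which counts as a hit.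

Orbitals next, since I want them in these notes as well. The calculation places the HOMO of partner A at -5.5 eV at B3LYP-D3(BJ)/def2-SVP and the LUMO of partner B at 0.1 eV at B3LYP-D3(BJ)/def2-SVP.

The gap from the HOMO of partner B to the LUMO of partner A at B3LYP-D3(BJ)/def2-SVP, 7.3 eV, is larger than the gap from the HOMO of partner A to the LUMO of partner B at B3LYP-D3(BJ)/def2-SVP, 5.6 eV.

Then the electrons and the bond orders. Bond orders are Wiberg bond orders in the IAO basis and charges are IAO charges, at B3LYP-D3(BJ)/def2-SVP.

Partner A has given up 0.17 e of charge at the transition state, and partner B has taken up 0.17 e of charge at the transition state.

At the nitrogen, the path opens with N1 with a charge of -0.27 e at the reactant end of the path and arrives at N1 with a charge of -0.31 e at the transition state.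

Inside partner A the transition state shows a C5-C7 bond order of 1.62, a C6-C5 bond order of 1.18 and a C7-C8 bond order of 1.25.

Partner B has a C2-N1 bond order of 1.36.

How far have the two forming bonds come? Here the bond order of C6-C2 at the transition state, 0.46, and that of C8-N1, 0.45, are about the same.

C6-C2 has covered 50% of the way to its product bond order at the transition state, and C8-N1 has covered 47% of the way to its product bond order.

On average the two forming bonds stand at 49% of their change in bond order.

The blind forecast that the transition state would be central holds: this is a central transition state.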